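`Clc1ccccc1[N:4]=[N+:2]=[N-:3].C[C:8]#[C:1]c1ccoc1`

Which number is "the barrier" of this step, when one saddle point seems to carry several?

Start with the bonds that have to be made, N4-C1 and N3-C8, in this reaction: `Clc1ccccc1[N:4]=[N+:2]=[N-:3].C[C:8]#[C:1]c1ccoc1>>C[c:8]1[n:3][n:2][n:4](-c2ccccc2Cl)[c:1]1-c1ccoc1`. As drawn, from left to right, this step is a 1,3-dipolar cycloaddition of an azide to an alkyne. N4 is the azide nitrogen that bears the chlorinated benzene ring, and N3 is the terminal nitrogen of the azide. C1 is the alkyne carbon that bears the furan ring, and C8 is the alkyne carbon that bears the methyl group. Two bonds form, and the product carries a ring of five atoms, three nitrogens and two carbons.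

Let us set out what is open before we reach for any number. How high does the saddle point lie above the starting materials? How far does that height move from one kind of energy to the next? And from which zero do we count it? Each number you meet is correct for what it counts, so we take them one at a time.

We begin with a convention: unless something else is named, barriers are counted from the separated molecules and given in electronic energy, in the gas phase, at ωB97M-V/def2-TZVP//B3LYP-D3(BJ)/def2-SVP. On this footing the calculation finds an 18.1 kcal/mol barrier above the separated molecules, in electronic energy at ωB97M-V/def2-TZVP//B3LYP-D3(BJ)/def2-SVP in the gas phase.

Now walk through the kinds of energy. Zero-point energy is the vibrational energy that every molecule retains even in its lowest vibrational state. With that term in place, the step shows an 18.8 kcal/mol barrier above the separated molecules, in electronic energy with zero-point energy at ωB97M-V/def2-TZVP//B3LYP-D3(BJ)/def2-SVP in the gas phase. Enthalpy is the next kind, and here the step has an 18.4 kcal/mol barrier above the separated molecules, in enthalpy at ωB97M-V/def2-TZVP//B3LYP-D3(BJ)/def2-SVP in the gas phase. Free energy comes next, where the calculation arrives at a 33.0 kcal/mol barrier above the separated molecules, in free energy (harmonic, 1 atm) at ωB97M-V/def2-TZVP//B3LYP-D3(BJ)/def2-SVP in the gas phase. The treatment of the low modes is a choice of its own, and it brings a 33.4 kcal/mol barrier above the separated molecules, in free energy (low modes after Grimme, 1 atm) at ωB97M-V/def2-TZVP//B3LYP-D3(BJ)/def2-SVP in the gas phase. The standard state is a further choice, with a 31.1 kcal/mol barrier above the separated molecules, in free energy (harmonic, 1 M) at ωB97M-V/def2-TZVP//B3LYP-D3(BJ)/def2-SVP in the gas phase. Keeping that standard state and treating the low modes after Grimme, we reach a 31.5 kcal/mol barrier above the separated molecules, in free energy (low modes after Grimme, 1 M) at ωB97M-V/def2-TZVP//B3LYP-D3(BJ)/def2-SVP in the gas phase.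

Until now every count has begun at the separated molecules. The two partners can also form a complex, the minimum at the reactant end of the path. What happens to the count if it starts there? From that minimum the step has a 26.6 kcal/mol barrier above the complex of the two partners, in electronic energy at ωB97M-V/def2-TZVP//B3LYP-D3(BJ)/def2-SVP in the gas phase. The same starting point, taken in free energy, gives a 27.2 kcal/mol barrier above the complex of the two partners, in free energy (low modes after Grimme, 1 atm) at ωB97M-V/def2-TZVP//B3LYP-D3(BJ)/def2-SVP in the gas phase.

And what is the distance between the two zeros? Counted from the complex of the two partners the barrier in electronic energy at B3LYP-D3(BJ)/def2-SVP in the gas phase is 10.8 kcal/mol higher than counted from the separated molecules. Keep basis-set superposition in mind: with a double-zeta basis, partners that sit close use each other's basis functions, so the complex and the saddle point both come out a few kcal/mol too low relative to the separated molecules.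

Where does the step lead, once the ring has closed? The step has a -58.8 kcal/mol reaction energy between the minima at the two ends of the path, in electronic energy at B3LYP-D3(BJ)/def2-SVP in the gas phase. It also has a -64.0 kcal/mol reaction energy between the minima at the two ends of the path, in electronic energy at ωB97M-V/def2-TZVP//B3LYP-D3(BJ)/def2-SVP in the gas phase.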